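How high is the barrier for this step? We turn to the board and read the drawing: `[RhH:6]<-1(<-[C-]#[O+])(<-[P:3](C(C)C)(C(C)C)C(C)C)(<-[C-:5]#[O+])<-[CH:1](Cn2n(Cc3ccccc3)c(c3c2ccc([N+](=O)[O-])c3)=O)=[CH2:2]1>>[Rh:6](<-[C-]#[O+])([C@@H:1](Cn1n(c(c2cc(ccc12)[N+]([O-])=O)=O)Cc1ccccc1)[CH3:2])(<-[C-:5]#[O+])<-[P:3](C(C)C)(C(C)C)C(C)C`. In kind, the step is an insertion of an alkene into a rhodium-hydrogen bond that gives the branched alkyl. At the start Rh6 carries triisopropylphosphine and two carbon monoxide ligands. Behind energies and geometries stands OrbMol v2, which is a neural network potential. The alkene carbon C1 carries a methylene arm to a ring nitrogen of a fused heterocycle, whose other ring nitrogen holds a benzyl group and whose benzene ring bears a nitro group, while C2 is the terminal carbon. In the drawing C2-H6 forms while Rh6-H6 and Rh6-C2 break. At the start the alkene lies across the line from Rh6 to H6, so its turn is part of the climb.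

The forecaster, given a note on the starting form, the drawing and the kind of step but no number, took the start for a saturated hydride with the alkene held side-on, and reasoned that the strongly accepting carbonyls left little back-donation for the alkene, which pointed to an easy insertion. It then charged the climb for turning the alkene into the plane of the metal-hydrogen bond, a cost that counted in full against the unrotated minimum. It saw that hydrogen passing to the terminal carbon left the metal on the substituted carbon, a crowded secondary alkyl beside the large phosphine and the heterocyclic arm, and it judged this branched path somewhat disfavoured. It pictured the saddle point as tight and agostic-like, with H6 still held by the metal, its bond to the metal only slightly stretched, and the new carbon-hydrogen bond still long, as hydride migration on this metal runs early to central. For the product it weighed a strong new carbon-hydrogen bond against a lost coordination site, with at best a little recovered through an agostic or weak arm contact, and it settled on an outcome slightly uphill of thermoneutral because of the crowding.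

Now we put the calculation beside that reasoning. OrbMol v2 imitates ωB97M-V/def2-TZVPD; a small network taught at that level on like steps corrected the electronic energies. Zero-point energy is not part of the electronic energies, and a hydrogen moves in this step. The measure is gas-phase electronic energy, from the first minimum. The path climbs to a saddle point 16.9 kcal/mol above the start. A single starting conformer underlies the barrier. On the barrier the forecaster gave 13.0 kcal/mol, which is 3.9 kcal/mol too low. We then write down the other end of the step. The step ends 7.3 kcal/mol below its start. For end minus start the guess was 3.0 kcal/mol, 10.3 kcal/mol too high.

Next we follow the hydrogen in flight, starting with the bond it makes. At the transition state C2-H6 is 1.63 Å, in the product form 1.09 Å. The guess of 1.62 Å for C2-H6 in the transition structure was 0.01 Å too short. We turn to the bond it leaves. Rh6-H6 moves from 1.56 Å in the reactant form to 1.61 Å at the saddle point. On Rh6-H6 in the transition state the forecaster gave 1.65 Å, which is 0.04 Å too long. We sketch the rest of the saddle point around the metal. Rh6-C2 reads 2.23 Å at the transition state, and at the saddle point the angle C1-Rh6-H6 comes to 77°. C1-C2 is 1.40 Å in the reactant form, 1.43 Å at the saddle and 1.53 Å in the product form. We finish the sketch with the ligands that stay on Rh6. At the saddle point Rh6-C5 reads 1.95 Å; it is 1.93 Å in the reactant form and 1.88 Å in the product form. Rh6-P3 moves from 2.43 Å in the reactant form to 2.39 Å at the saddle. Two limits go in the margin of the board. Forms with the ligands rearranged were not computed. The other steps of the cycle were not computed.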